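Notes to self on the fragmentation of `CC(O)C(N)CC(=O)O`. What the forecaster could see: the two drawn sides of the step, the list of bonds that change, and the method that would be used. What it could not see: any energy, any distance, any bond order from the calculation. Everything it said had to come from the drawings.

The drawings first. The labelled reaction is `C[CH:9]([OH:5])[CH:2](N)C[C:8](O)=[O:3]>>C[CH:9]=[O:5].N[CH:2]1C[C:8]1(O)[OH:3]`. C9 carries a methyl group and the hydroxyl group O5-H5. C2 carries the amino group and is joined through one methylene carbon to the acid carbon C8, whose carbonyl oxygen is O3. Four bonds are made or lost. C9-C2 breaks, which sets free `C[CH:9]=[O:5]`. O5-H5 breaks and O3-H5 forms, so the hydrogen moves from one oxygen to the other. C2-C8 forms, so a ring of three carbons closes, and the second product is `N[CH:2]1C[C:8]1(O)[OH:3]`. The reacting atoms O5, C9, C2, C8, O3 and H5 make a ring of six atoms at the transition state.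

Now the forecast. The forecaster reasoned that the step gives up a good carbon-carbon bond and the acid carbonyl for a small ring with two hydroxyl groups on one carbon. It expected a costly step for that reason, and it expected the transition state to look like the products. The forecaster pictured C2-C8 as already fairly short there, and it pictured C9-C2 as clearly stretched. For the barrier the forecaster argued that the transition state would already carry the cost of the small ring plus the cost of a partly broken carbon-carbon bond. The amino group on C2 and the hydroxyl group on C8 were thought to help somewhat, but the forecaster judged that they would not alter its estimate.

Then the calculation. According to it, the path has a single stage, and the saddle point has a single imaginary frequency of 560i cm-1. The geometry it gives there is C2-C8 at 2.01 Å and O3-H5 at 1.09 Å and C9-C2 at 2.39 Å and O5-H5 at 1.35 Å at the transition state. For reference on the carbon skeleton, the calculation gives C9-C2 measuring 1.56 Å at the reactant end of the path and C2-C8 measuring 1.49 Å at the product end of the path.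

To judge how far each bond has come I need the bookkeeping: bond orders are Wiberg bond orders in the IAO basis and charges are IAO charges, at B3LYP-D3(BJ)/def2-SVP. For the carbon-carbon pair the calculation finds that C9-C2 has made 69% of its change in bond order at the transition state and that C2-C8 has made 42% of its change in bond order. For the hydrogen transfer, at the transition state, O5-H5 and O3-H5 are about equally far along. Over all four, the four forming and breaking bonds have made 63% of their change in bond order on average at the transition state. In the motion across the saddle point, O5-H5 makes up 57% of the stretching of the four forming and breaking bonds in the imaginary mode.

Energies next, with the convention stated once: energies are given in electronic energy at ωB97M-V/def2-TZVP//B3LYP-D3(BJ)/def2-SVP in the gas phase, unless something else is named, and a barrier is counted from the minimum at the reactant end of the path. The calculation gives a barrier of 78.5 kcal/mol in electronic energy above the minimum at the reactant end of the path at ωB97M-V/def2-TZVP//B3LYP-D3(BJ)/def2-SVP in the gas phase. For the whole step it gives a reaction energy of 38.9 kcal/mol in electronic energy between the minima at the two ends of the path at ωB97M-V/def2-TZVP//B3LYP-D3(BJ)/def2-SVP in the gas phase.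

The guesses, one at a time. On the position of the saddle point: the blind forecast that the transition state would be late holds: the transition state is late. On the closing ring bond: the blind forecast of 2.05 Å for C2-C8 at the transition state came out 0.04 Å too long, which counts as a hit. On the bond to the departing fragment: the forecast of 2.20 Å for C9-C2 came out 0.19 Å too short. On the height of the climb: the blind forecast of 68.0 kcal/mol for the barrier in electronic energy above the minimum at the reactant end of the path at ωB97M-V/def2-TZVP//B3LYP-D3(BJ)/def2-SVP in the gas phase came out 10.5 kcal/mol too low.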